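Picture what the forecaster had to work with, and what was kept back. It had the drawn structures, the list of bonds that change, and the question. It had no number of the calculation. The reactant is `O=C1CO[C@H]2C[C@@H]12`, and with labels it reads `C1[C@@H:9]2[O:7][CH2:6][C:1](=[O:8])[C@H:3]12`. What can you read off that drawing? A ring of five atoms, C1, C6, O7, C9 and C3, shares the C9-C3 edge with a three-membered ring. C1 carries the carbonyl oxygen O8. The products are `[CH2:6]=[O:7]`, `[CH:3]1=[CH:9]C1` and `[C-:1]#[O+:8]`. Three ring bonds go: C1-C3 breaks, C1-C6 breaks, and O7-C9 breaks.

How did the forecaster reason from there? The forecaster pictured the ring electrons reorganizing in a cyclic fashion with three bonds stretching in one event. It reasoned that three sigma bonds would be lost against a smaller return in new pi bonding. The forecaster expected the reaction to cost energy, so it expected a late transition state with the breaking bonds well extended. For the barrier, the forecaster argued that the cyclic arrangement should keep the process allowed. It thought that stretching three bonds and reaching costly products would put the barrier above that of a simple retro-cycloaddition. On the lengths, the forecaster expected C1-C3 to be strongly stretched at the saddle point. It guessed that O7-C9 would be the shorter of the two, since it held that carbon-oxygen bonds start shorter.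

Now the calculation, geometry before energy. Where do the bonds start? The calculation gives a C1-C3 distance of 1.49 Å at the reactant end of the path, an O7-C9 distance of 1.40 Å and a C1-C6 distance of 1.54 Å. At the saddle point it gives lengths of 2.05 Å for C1-C3 and 2.18 Å for O7-C9 and 2.20 Å for C1-C6 at the transition state. The guess that O7-C9 would be shorter than C1-C3 there did not hold. The motion across the saddle has a single imaginary frequency of 419i cm-1. On the course of the path, along the path the bonds change in one stage.

How far has the bonding gone at that point? A word on definitions: the charges are IAO charges and the bond orders are of Wiberg's kind, in the IAO basis, at B3LYP-D3(BJ)/def2-SVP. By this count, on average the three breaking bonds stand at 70% of their change in bond order at the transition state. The bonds that are to become multiple bonds show a C9-C3 bond order of 1.53 and a C6-O7 bond order of 1.66, while C1-O8, already a double bond, is to become a triple bond.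

How high is the climb? You need a convention for that: unless something else is named, an energy here is an electronic energy at ωB97M-V/def2-TZVP on geometries from B3LYP-D3(BJ)/def2-SVP in the gas phase, and a barrier is counted from the minimum at the reactant end of the path. The calculation gives an 83.2 kcal/mol barrier in electronic energy above the minimum at the reactant end of the path at ωB97M-V/def2-TZVP//B3LYP-D3(BJ)/def2-SVP in the gas phase. For the whole step it gives a reaction energy of 58.0 kcal/mol in electronic energy between the minima at the two ends of the path at ωB97M-V/def2-TZVP//B3LYP-D3(BJ)/def2-SVP in the gas phase.

Now take the guesses one by one. On the barrier: the blind forecast of 62.0 kcal/mol for the barrier in electronic energy above the minimum at the reactant end of the path at ωB97M-V/def2-TZVP//B3LYP-D3(BJ)/def2-SVP in the gas phase came out 21.2 kcal/mol too low. On the place of the saddle point along the path: the blind forecast that the transition state would be late holds: the saddle point is late. On the carbon-carbon length: the blind forecast of 2.15 Å for C1-C3 at the transition state came out 0.10 Å too long, which counts as a hit. On the carbon-oxygen length: the forecast of 2.05 Å for O7-C9 came out 0.13 Å too short, which counts as a hit.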